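`C[C:5]([CH3:2])=[C:8](C)/[CH:6]=[N:9]/c1cccc(Cl)c1`

C5 carries two methyl groups, one of them C2, and is doubly bonded to C8, which carries a third methyl group and the imine carbon C6. C6 is doubly bonded to N9, and N9 carries a meta-chlorophenyl ring. The reaction as drawn is `C[C:5]([CH3:2])=[C:8](C)/[CH:6]=[N:9]/c1cccc(Cl)c1>>C[C:5](=[CH2:2])/[C:8](C)=[CH:6]\[NH:9]c1cccc(Cl)c1`. The step drawn here, read from left to right, is a [1,5] sigmatropic shift of hydrogen from a methyl group, cis to the imine carbon and facing the lone pair of nitrogen, to the nitrogen of a 1-azadiene, giving a dienamine. H2 leaves C2 and arrives at N9: H2-C2 breaks and H2-N9 forms. C2-C5 and C8-C6 each rise to a double bond, while C5-C8 and C6-N9 each drop to a single bond.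

The forecaster judged that this shift would be slow. It reasoned that the electronegative imine nitrogen with its basic lone pair should lower the barrier relative to an all-carbon chain. The forecaster thought that the methyl groups on C5 and C8 would bias the alkene toward the cisoid geometry needed. It expected the aryl group on nitrogen to reduce that basicity and to limit the lowering. The forecaster concluded that the barrier would sit a little below the all-carbon case. For the energy of the step, the forecaster reasoned that going from imine to enamine should cost energy. It expected the loss of alkene substitution to add to that cost. Extended conjugation should pay part of it back. The forecaster concluded that the step would be endothermic.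

As a convention, unless the sentence names something else, read every energy as electronic energy at ωB97M-V/def2-TZVP on geometries from B3LYP-D3(BJ)/def2-SVP in the gas phase and every barrier as measured from the reactant at its lowest located minimum. The calculation places the saddle point at a barrier of 30.7 kcal/mol above the reactant at its lowest located minimum, in electronic energy at ωB97M-V/def2-TZVP//B3LYP-D3(BJ)/def2-SVP in the gas phase. The blind forecast of 33.0 kcal/mol for the barrier in electronic energy above the reactant at its lowest located minimum at ωB97M-V/def2-TZVP//B3LYP-D3(BJ)/def2-SVP in the gas phase was 2.3 kcal/mol too high.

The same saddle point carries other numbers in other kinds of energy. With zero-point energy included, it stands at a barrier of 27.9 kcal/mol above the reactant at its lowest located minimum, in electronic energy with zero-point energy at ωB97M-V/def2-TZVP//B3LYP-D3(BJ)/def2-SVP in the gas phase. Enthalpy places it at a barrier of 27.2 kcal/mol above the reactant at its lowest located minimum, in enthalpy at ωB97M-V/def2-TZVP//B3LYP-D3(BJ)/def2-SVP in the gas phase. The free energy brings a barrier of 29.1 kcal/mol above the reactant at its lowest located minimum, in free energy (harmonic, 1 atm) at ωB97M-V/def2-TZVP//B3LYP-D3(BJ)/def2-SVP in the gas phase. Treating the low modes after Grimme brings a barrier of 28.7 kcal/mol above the reactant at its lowest located minimum, in free energy (low modes after Grimme, 1 atm) at ωB97M-V/def2-TZVP//B3LYP-D3(BJ)/def2-SVP in the gas phase. A standard state names the reference at which a free energy is quoted: a fixed pressure of gas, or a fixed molar concentration for a dissolved species. The molar reference gives a barrier of 29.1 kcal/mol above the reactant at its lowest located minimum, in free energy (harmonic, 1 M) at ωB97M-V/def2-TZVP//B3LYP-D3(BJ)/def2-SVP in the gas phase. With the low modes after Grimme, it gives a barrier of 28.7 kcal/mol above the reactant at its lowest located minimum, in free energy (low modes after Grimme, 1 M) at ωB97M-V/def2-TZVP//B3LYP-D3(BJ)/def2-SVP in the gas phase.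

The count can also start elsewhere, at the minimum that the path itself reaches on the reactant side. From there, the saddle point shows a barrier of 27.9 kcal/mol above the minimum at the reactant end of the path, in electronic energy at ωB97M-V/def2-TZVP//B3LYP-D3(BJ)/def2-SVP in the gas phase.

The path then leads to the dienamine. The step has a reaction energy of 0.4 kcal/mol between the minima at the two ends of the path, in electronic energy at ωB97M-V/def2-TZVP//B3LYP-D3(BJ)/def2-SVP in the gas phase. It also has a reaction energy of -0.2 kcal/mol between the minima at the two ends of the path, in electronic energy at B3LYP-D3(BJ)/def2-SVP in the gas phase. The calculation shows a reaction energy of 3.2 kcal/mol between the reactant and the product, each at its lowest located minimum, in electronic energy at ωB97M-V/def2-TZVP//B3LYP-D3(BJ)/def2-SVP in the gas phase. Concerning the reaction energy, the blind forecast of 4.0 kcal/mol for the reaction energy in electronic energy between the reactant and the product, each at its lowest located minimum at ωB97M-V/def2-TZVP//B3LYP-D3(BJ)/def2-SVP in the gas phase was 0.8 kcal/mol too high, which counts as a hit.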